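Let us read the two reactants as drawn. The alkene `C[CH:5]=[CH2:2]` has a methyl group on C5, while C2 is an unsubstituted methylene end. The partner `N[NH:4][CH:7]=O` has a formyl carbon, C7, bonded to N4, and N4 bears an amino group and one hydrogen. C7 bears the carbonyl oxygen and one hydrogen.

Now the fork. In both channels N4-C7 breaks, and its two atoms add across the alkene, with the four reacting atoms in a ring of four at the transition state. What differs is which atom goes where. In channel 1, written `C[CH:5]=[CH2:2].N[NH:4][CH:7]=O>>C[C@H:5]([CH:7]=O)[CH2:2][NH:4]N`, C5-C7 forms and C2-N4 forms, which puts the formyl group on the methyl-bearing carbon and the hydrazino nitrogen on the methylene end. In channel 2, written `C[CH:5]=[CH2:2].N[NH:4][CH:7]=O>>C[CH:5]([CH2:2][CH:7]=O)[NH:4]N`, C2-C7 forms and C5-N4 forms, the opposite pairing. In both products C5-C2 drops to a single bond.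

What would one say from the structures alone? The forecaster pictured N4 as the nucleophilic end and C7 as the electrophilic end of the breaking bond. The forecaster reasoned that the methyl group polarises the alkene, that C2 would be its nucleophilic end, and that C5 would bear positive charge best. The forecaster argued that channel 2 would pair each end with its natural counterpart, and that channel 1 would put the developing charges on the wrong atoms. The forecaster thought that the methyl group next to the forming carbon-nitrogen bond of channel 2 would pull the other way, but it expected this penalty to be small. The forecaster judged that channel 2 would have the lower barrier by a moderate margin.

We turn to the saddle points. A word on terms: by bond order is meant the Wiberg bond order in the IAO basis, at B3LYP-D3(BJ)/def2-SVP on the data set's geometries. In channel 1, C5-C7 has made 49% of its change in bond order at the transition state of channel 1, and C2-N4 has made 44% of its change in bond order. The calculation gives a synchronicity of 0.91 at the transition state of channel 1. In channel 2, C2-C7 has made 55% of its change in bond order at the transition state of channel 2, and C5-N4 has made 39% of its change in bond order. On these two forming bonds: at the transition state of channel 2, C2-C7 is further along than C5-N4. On the breaking bond beside the new carbon-carbon bond: at the transition state of channel 2, N4-C7 is less advanced than C2-C7. Here the calculation gives a synchronicity of 0.86 at the transition state of channel 2. On where the saddle points stand: the transition state is central in both channels. On what the two share: the two channels are about the same in the mean share of their change in bond order that the three forming and breaking bonds have made and the share of its change in bond order that N4-C7 has made, all at the transition state.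

Now we need energies, and a convention for them: unless something else is named, an energy here is an electronic energy at B3LYP-D3/TZVP in the gas phase, and a barrier is counted from the separate reactants, each as the data set optimised it on its own. The energies are the RGD1 data set's own, at B3LYP-D3/TZVP; the set assigned each saddle point to its reaction with a trained classifier and reports no path followed from any of them at a DFT level; bond orders and charges are ours, at B3LYP-D3(BJ)/def2-SVP on the data set's geometries.

On which barrier is which: the blind forecast that channel 2 would have the lower barrier holds: the barrier in electronic energy at B3LYP-D3/TZVP in the gas phase (above the separate reactants, each as the data set optimised it on its own) on channel 1, 54.0 kcal/mol, is higher than that on channel 2, 51.0 kcal/mol. For the difference the calculation gives that the barrier in electronic energy at B3LYP-D3/TZVP in the gas phase (above the separate reactants, each as the data set optimised it on its own) of channel 2 lies 3.0 kcal/mol below that of channel 1. On the verdict between the two: channel 2 is favoured over channel 1, of the channels that the data set holds from this reactant. On the size of the gap: the blind forecast of 2.5 kcal/mol for the gap by which channel 2 would lie below the other, both barriers taken in electronic energy at B3LYP-D3/TZVP in the gas phase (above the separate reactants, each as the data set optimised it on its own), came out 0.5 kcal/mol too small, which counts as a hit.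

What remains is the product side, where the calculation finds that the reaction energy in electronic energy at B3LYP-D3/TZVP in the gas phase (between the molecules of the two sides, each as the data set optimised it on its own) on channel 1, -0.6 kcal/mol, is higher than that on channel 2, -2.2 kcal/mol.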